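In `C1CC1[N+:6](=[CH2:1])[O-:7].FC(F)(F)[C:9]#[N:5]>>FC(F)(F)[C:9]1=[N:5][CH2:1][N:6](C2CC2)[O:7]1`, a cyclopropyl group sits on N6, which also carries O7 and the methylene carbon C1, while a trifluoromethyl group sits on the nitrile carbon C9, and N5 is the terminal nitrogen of that nitrile. As drawn, from left to right, this step is a 1,3-dipolar cycloaddition of a nitrone to a nitrile. Partner A is `[CH2:1]=[N+:6]([O-:7])C1CC1`, which bears C1, N6 and O7, and partner B is `[N:5]#[C:9]C(F)(F)F`, which bears N5 and C9. Two bonds form, C1-N5 and O7-C9, and a five-membered ring closes in the product. C1-N6 drops to a single bond, and N5-C9, drawn triple in partner B, stands double in the product. In that ring, C1 lies between N5 and N6, N6 keeps its cyclopropyl group, and the trifluoromethyl group stays on C9, next to O7 and N5. The drawing leaves questions open. How far has each new bond come at the transition state? Which partner gives up electrons? What does it cost to bend each partner into shape?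

The saddle point shows lengths of 2.13 Å for C1-N5 and 1.78 Å for O7-C9 at the transition state. Against these stand C1-N5 measuring 1.46 Å at the product end of the path and O7-C9 measuring 1.35 Å. To follow the change in bonding, note that the bond orders are of Wiberg's kind, in the IAO basis and the charges are IAO charges, at B3LYP-D3(BJ)/def2-SVP. C1-N5 has covered 34% of the way to its product bond order at the transition state, and O7-C9 has covered 45% of the way to its product bond order. The two forming bonds have made 40% of their change in bond order on average, and the optimised structure has a synchronicity of 0.87 at the transition state. Among the bonds of the two partners, the calculation finds C1-N6 with a bond order of 1.44 at the transition state, N5-C9 with a bond order of 2.40 and N6-O7 with a bond order of 1.11. The transition state is early, and the path has a single stage. As for the electrons, partner A has given up 0.17 e of charge at the transition state, and partner B has taken up 0.17 e of charge at the transition state.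

How high is the step, then? Energies are given in electronic energy at M06-2X/def2-TZVP//B3LYP-D3(BJ)/def2-SVP in the gas phase, unless something else is named, and a barrier is counted from the complex of the two partners. The climb comes out as a 14.4 kcal/mol barrier in electronic energy above the complex of the two partners at M06-2X/def2-TZVP//B3LYP-D3(BJ)/def2-SVP in the gas phase. What does the bending of each partner cost? The electronic distortion energy of partner A at B3LYP-D3(BJ)/def2-SVP in the gas phase, 17.0 kcal/mol, is larger than that of partner B, 11.3 kcal/mol. Set against this cost is an electronic interaction energy of -25.0 kcal/mol between the two distorted partners at the transition state at B3LYP-D3(BJ)/def2-SVP in the gas phase. Where does the step end? The ring closes with a reaction energy of -23.2 kcal/mol in electronic energy between the minima at the two ends of the path at M06-2X/def2-TZVP//B3LYP-D3(BJ)/def2-SVP in the gas phase.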